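The bonds to be made and broken are read from the labels of `[O:9]=[CH:5][C@H]1[C@@]2(C)[C@H](C(C=C1C)=O)C(CCC2)(C)C.[OH:3][C:6](=O)[C@@H]1CCC[N:1]1[C:11]1CCCC[CH:2]=1>>C1CC(C)(C)[C@H]2C(C=C([C@H]([C@@]2(C1)C)[C@H:5]([OH:9])[C@H:2]1/[C:11](CCCC1)=[N+:1]1\[C@H]([C:6]([O-:3])=O)CCC1)C)=O`: C5-C2 and O9-H3 form, and H3-O3 breaks. In kind, the step is an addition of a proline enamine to an aldehyde. C5 is the aldehyde carbon of the substrate and O9 is its oxygen. C2 is a ring carbon of the enamine, double-bonded to C11, and C11 carries N1 of the proline ring. H3 sits on O3 of the carboxylic acid group, whose carbon is C6. The aldehyde carbon is attached to a ring carbon flanked by a quaternary carbon with a methyl group and an alkene carbon with a methyl group. In the product, C5 bears a hydroxyl group, N1 carries a formal positive charge and a double bond to C11, and O3 belongs to a carboxylate with a formal negative charge.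

How far apart are C5 and C2 in the transition structure, and where does H3 stand between O3 and O9? The transition state has a C5-C2 distance of 1.94 Å at the saddle, set against a C5-C2 distance of 1.56 Å at the product end of the path. For H3, O9-H3 at the saddle point, 1.55 Å, is longer than H3-O3, 1.02 Å. Beside those stand an H3-O3 distance of 0.97 Å at the path's start and an O9-H3 distance of 0.99 Å at the path's end.

The Wiberg bond orders are those of GFN2-xTB. How far have the bonds changed at the transition state? The two bonds that form have C5-C2 with a bond order of 0.48 in the transition structure and O9-H3 with a bond order of 0.12, and the bond that breaks has H3-O3 with a bond order of 0.71. In the enamine unit, the saddle point shows C11-C2 with a bond order of 1.29 and N1-C11 with a bond order of 1.39. At the aldehyde and the acid group, the saddle point shows C5-O9 with a bond order of 1.39 and O3-C6 with a bond order of 1.20.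

How high is the barrier, and where does the step finish? Gas-phase electronic energy is meant, measured from the two partners' complex, if nothing else is said. A neural network potential named OrbMol v2 provided both geometries and energies. The calculation gives a barrier of 19.8 kcal/mol. Next comes a reaction energy that comes to 2.8 kcal/mol between the minima at either end. One initial conformer lies behind the barrier. The potential approximates ωB97M-V in def2-TZVPD. The energy of the saddle point was lowered by three tenths of a kcal/mol, a shift fitted to DFT on steps of this kind.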